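`C[CH:3]([CH3:2])[C@@H:8](C)[C:9]#[N:5]`

A: Start with the ring in which the bonds change. It has six atoms: H2, C2, C3, C8, C9 and N5. The reactant is `C[CH:3]([CH3:2])[C@@H:8](C)[C:9]#[N:5]`, and the whole change is `C[CH:3]([CH3:2])[C@@H:8](C)[C:9]#[N:5]>>C[CH:3]=[CH2:2].C[CH:8]=[C:9]=[NH:5]`.

B: Walk me round it.

A: H2 sits on the methyl carbon C2. C2 is bonded to C3, C3 to C8, C8 to the cyano carbon C9, and C9 carries N5. The ring is closed by the contact between N5 and H2.

B: And the products?

A: Two molecules, `[CH2:2]=[CH:3]C` and `C[CH:8]=[C:9]=[NH:5]`. N5-H2 forms. C2-H2 breaks. C3-C8 breaks, and this is what splits the skeleton into two parts. C3-C2 rises to a double bond in the alkene. C8-C9 rises to a double bond in the other fragment, and C9-N5 drops to a double bond there.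

B: Then my questions. How does the path run, through an intermediate or straight across? Where on it does the transition state lie? How do the three bonds that are made or cut stand at the middle of the path, and how at its end? And how high is the barrier?

A: Two conventions come ahead of any number. For the bonds, by bond order is meant the Wiberg bond order in the IAO basis. For the energies, barriers are counted from the minimum at the reactant end of the path; unless something else is named they are given in electronic energy, in the gas phase, at B3LYP-D3(BJ)/def2-SVP.

B: Agreed. The course of the path, then.

A: The calculation finds that the path runs in one stage.

B: Take me to the middle. I want the position of H2 between C2 and N5, and the separation of C3 and C8.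

A: In the calculation, 50% into the stretch of the path in which the bonds change, the electronic energy at B3LYP-D3(BJ)/def2-SVP in the gas phase stands at 54.3 kcal/mol above the minimum at the reactant end of the path; N5-H2 is 1.59 Å long (bond order 0.15), C2-H2 is 1.14 Å long (0.76), C3-C8 is 2.29 Å long (0.59).

B: Where does the top come?

A: According to the calculation, the transition state comes at 65% of the stretch of the path in which the bonds change, and judged by how far the bond changes have come, the transition state is late.

B: And the height there?

A: The calculation gives a barrier of 63.6 kcal/mol in electronic energy above the minimum at the reactant end of the path at B3LYP-D3(BJ)/def2-SVP in the gas phase. On the same geometries it gives a barrier of 72.2 kcal/mol in electronic energy above the minimum at the reactant end of the path at ωB97M-V/def2-TZVP//B3LYP-D3(BJ)/def2-SVP in the gas phase.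

B: Can each of the three bonds be placed on the path by itself?

A: Each has its own mark. For the skeleton, C3-C8 reaches half of its change at 58% of the stretch of the path in which the bonds change. For the hydrogen, C2-H2 reaches half of its change at 63% of that stretch, and N5-H2 reaches half of its change at 64% of that stretch.

B: Now the product end. What remains between the two fragments, and where is H2?

A: At that end the calculation shows that 97% into the stretch of the path in which the bonds change, the electronic energy at B3LYP-D3(BJ)/def2-SVP in the gas phase stands at 54.1 kcal/mol above the minimum at the reactant end of the path; N5-H2 is 1.05 Å long (bond order 0.81), C2-H2 is 1.96 Å long (0.06), C3-C8 is 2.69 Å long (0.06).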